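`C[C:1](=[CH2:8])[CH2:6][CH:9](C)[NH:4]C`

The bonds of this step change in a ring of six reacting atoms at the saddle point, H4, N4, C9, C6, C1 and C8, and the reaction as drawn is `C[C:1](=[CH2:8])[CH2:6][CH:9](C)[NH:4]C>>C[C:1]([CH3:8])=[CH2:6].C/[N:4]=[CH:9]/C`. The bonds that change in this step: a carbon-hydrogen bond forms, a carbon-carbon bond breaks, a hydrogen-nitrogen bond breaks, a carbon-carbon single bond becomes a double bond, a carbon-nitrogen single bond becomes a double bond and a carbon-carbon double bond becomes a single bond; the members of its class, steps that start from one molecule, drawn from two public data sets and recomputed here, share this pattern. Of a structure only the changing bonds, and which of them have an atom in common, decide on membership; 10 non-hydrogen atoms is the largest member's size. The starting molecule is an open-chain secondary amine that also carries an alkene. N4 bears a methyl group and H4, and it is bonded to C9. C9 bears a methyl group and one hydrogen, and it is bonded to C6, a methylene group that links it to C1. C1 bears a methyl group and is double-bonded to C8, a methylene end. The N4-H4 bond breaks, C8-H4 forms, and C9-C6 breaks, which splits the molecule in two. The fragment with the nitrogen is an imine: C9-N4 rises to a double bond, N4 now bears its methyl group alone, and C9 bears a methyl group and a hydrogen, with the two methyl groups drawn on opposite sides of the new double bond. The other fragment is isobutene: C1-C6 rises to a double bond, C8-C1 drops to a single bond, C8 is now a methyl group that holds the former H4, and C6 is now a methylene end. The two barriers are taken from the minimum at the reactant end of the path; one level serves throughout, B3LYP-D3(BJ)/def2-SVP, for geometries and harmonic frequencies too; free energies are for an ideal gas at 1 atm, 298.15 K; in this class one molecule passes through the saddle point. To reach a free energy of activation the electronic barrier is corrected for zero-point energy, for thermal enthalpy and, through minus the temperature times its change, for entropy. This step's barrier goes from 41.8 kcal/mol in electronic energy to 37.5 kcal/mol in free energy: by -4.3 kcal/mol. Four in five of 44 counted steps of the class show a correction from -5.0 kcal/mol to -2.7 kcal/mol, median -4.2 kcal/mol; this step's correction lies inside that range. A margin of 1.5 kcal/mol around the electronic barrier less 4.2 kcal/mol took in at least four in five of these steps: keep it for a further step. Applied here the rule yields 37.6 kcal/mol, the calculation 37.5 kcal/mol; that leaves 0.1 kcal/mol, which is inside the margin. B3LYP-D3(BJ)/def2-SVP puts this step's electronic barrier too low: on the same geometries ωB97M-V/def2-TZVP gives 49.3 kcal/mol.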